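Start with what sits on the reacting atoms in `c1csc([C:9]#[N+:5][O-:7])c1.C1CC[C:4](=[S:1])CC1>>c1csc([C:9]2=[N:5][O:7][C:4]3(CCCCC3)[S:1]2)c1`. C9 carries a thiophene ring, attached through the ring carbon next to sulfur, and a triple bond joins C9 to N5. N5 bears the positive charge and holds O7, which bears the negative one. The second molecule is a six-membered carbon ring. In it, C4 has a methylene group on each side and a double bond to S1.

Now the product as drawn. The new bonds are C9-S1 and O7-C4, so two bonds form, and C9, N5, O7, C4 and S1 make up a new ring of five atoms. S1-C4 drops to a single bond. C4 stays in its carbon ring and now carries both S1 and O7, while C9 keeps the thiophene ring and is drawn with a double bond to N5.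

The step drawn here, read from left to right, is a 1,3-dipolar cycloaddition of a nitrile oxide to a thiocarbonyl group.

Before I plan around this step, I want two answers. How high is the pass from the two separate molecules to this ring? And what becomes of that figure as I change the kind of energy I quote?

The setting, unless another is named: electronic energy, ωB97M-V/def2-TZVP//B3LYP-D3(BJ)/def2-SVP, the gas phase, with a barrier measured from the separated molecules.

On that footing, the calculation finds a barrier that comes to 3.7 kcal/mol in electronic energy above the separated molecules at ωB97M-V/def2-TZVP//B3LYP-D3(BJ)/def2-SVP in the gas phase. The next kind of energy on my list brings in zero-point energy, and there the step has a barrier that comes to 4.1 kcal/mol in electronic energy with zero-point energy above the separated molecules at ωB97M-V/def2-TZVP//B3LYP-D3(BJ)/def2-SVP in the gas phase. Enthalpy comes next, with a barrier that comes to 4.0 kcal/mol in enthalpy above the separated molecules at ωB97M-V/def2-TZVP//B3LYP-D3(BJ)/def2-SVP in the gas phase. Free energy is the figure I tend to reach for, and here the same saddle point carries a barrier that comes to 16.4 kcal/mol in free energy (harmonic, 1 atm) above the separated molecules at ωB97M-V/def2-TZVP//B3LYP-D3(BJ)/def2-SVP in the gas phase.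

The soft vibrations can be handled another way: Grimme's treatment places each vibration's entropy between that of a harmonic oscillator and that of a free rotor, nearer the rotor the softer the vibration, and leaves zero-point energy and enthalpy harmonic. With that treatment the step has a barrier that comes to 17.7 kcal/mol in free energy (low modes after Grimme, 1 atm) above the separated molecules at ωB97M-V/def2-TZVP//B3LYP-D3(BJ)/def2-SVP in the gas phase.

The standard state is the last thing to change. The harmonic treatment there gives a barrier that comes to 14.5 kcal/mol in free energy (harmonic, 1 M) above the separated molecules at ωB97M-V/def2-TZVP//B3LYP-D3(BJ)/def2-SVP in the gas phase. Grimme's treatment there gives a barrier that comes to 15.8 kcal/mol in free energy (low modes after Grimme, 1 M) above the separated molecules at ωB97M-V/def2-TZVP//B3LYP-D3(BJ)/def2-SVP in the gas phase.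

That leaves where the step ends up. The geometry method shows a reaction energy of -32.9 kcal/mol in electronic energy between the minima at the two ends of the path at B3LYP-D3(BJ)/def2-SVP in the gas phase. The step has a reaction energy of -43.5 kcal/mol in electronic energy between the minima at the two ends of the path at ωB97M-V/def2-TZVP//B3LYP-D3(BJ)/def2-SVP in the gas phase.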